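`C[C:9](C)([C:3](=O)O)[C:4](C)(C)[NH2:8]`

How high is the barrier of this step, and how much does the number depend on the level of theory?

Let's begin with the drawing, before any energy. The reactant has two neighbouring carbons, C9 and C4, and each carries two methyl groups. The remaining bond of C9 goes to C3, the carbon of the carboxylic acid group. The remaining bond of C4 goes to N8, the nitrogen of the amino group.

The reaction as drawn is `C[C:9](C)([C:3](=O)O)[C:4](C)(C)[NH2:8]>>C[C:9](C)=[C:4](C)C.O=[C:3](O)[NH2:8]`. Compare the two sides: C3-N8 forms, C9-C3 breaks, C4-N8 breaks and C9-C4 rises to a double bond, all in the same step. On the right stand two molecules: an alkene bearing the four methyl groups, and a second molecule in which C3 holds the nitrogen, the carbonyl oxygen and the hydroxyl oxygen. At the saddle point the reacting atoms C3, N8, C4 and C9 form a ring of four atoms.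

The saddle point and the minima on both sides were optimised at B3LYP-D3(BJ)/def2-SVP. The levels B3LYP/def2-SVP and M06-2X/def2-TZVP are single points on those same structures.

Your question therefore opens into three. How high does the saddle point stand above the reactant end? How far does that height differ from level to level? And what energy separates the two ends of the path?

For everything below, barriers are counted from the minimum at the reactant end of the path; unless something else is named they are given in electronic energy, in the gas phase, at B3LYP-D3(BJ)/def2-SVP.

Take the shifts before the heights. The names of the first two levels differ by the dispersion term alone. The calculation finds that at B3LYP-D3(BJ)/def2-SVP, in electronic energy, the D3(BJ) dispersion term moves the barrier, counted from the minimum at the reactant end of the path, by 0.4 kcal/mol, which counts as about the same. The third level carries another functional and another basis set. As computed, in electronic energy in the gas phase, the change from B3LYP-D3(BJ)/def2-SVP to M06-2X/def2-TZVP//B3LYP-D3(BJ)/def2-SVP raises the barrier, counted from the minimum at the reactant end of the path, by 5.6 kcal/mol.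

With the shifts in hand, we can turn to the height itself. In the calculation, the barrier in electronic energy above the minimum at the reactant end of the path in the gas phase, always with the saddle point and the minima on both sides as optimised at B3LYP-D3(BJ)/def2-SVP, comes to 57.8 kcal/mol at B3LYP-D3(BJ)/def2-SVP, 57.4 kcal/mol at B3LYP/def2-SVP and 63.4 kcal/mol at M06-2X/def2-TZVP.

Now the third question, on the two ends of the path, in the same order of levels. The calculation has a reaction energy in electronic energy between the minima at the two ends of the path at B3LYP-D3(BJ)/def2-SVP in the gas phase that comes to -0.6 kcal/mol. Next comes a reaction energy in electronic energy between the minima at the two ends of the path at B3LYP/def2-SVP//B3LYP-D3(BJ)/def2-SVP in the gas phase that comes to -3.7 kcal/mol. The series closes with a reaction energy in electronic energy between the minima at the two ends of the path at M06-2X/def2-TZVP//B3LYP-D3(BJ)/def2-SVP in the gas phase that comes to 2.9 kcal/mol.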